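Start with what is drawn. `C[C@H:6]1[O:4][C:7](=O)[CH2:5][CH:2]=[C:9]1C1CC1` is a lactone with six atoms in its ring. The ring oxygen O4 sits on C6, and C6 also carries a methyl group and one hydrogen. Next door, C9 carries a cyclopropyl group and is doubly bonded to C2. C2 is joined to the methylene carbon C5, and C5 is joined to the carbonyl carbon C7, which closes the ring back to O4. The second starting structure, `C[C@@H:6]1[O:4][C:7](=O)[CH2:5][CH:2]=[C:9]1C1CC1`, is the mirror image, with the opposite configuration at C6. The hand drawn is arbitrary, since either enantiomer can take either of the two paths that follow.

Both paths lose carbon dioxide. On each of them C5-C7 breaks and C6-O4 breaks. C5-C2 rises to a double bond, C9-C6 rises to a double bond, C2-C9 drops to a single bond and O4-C7 gains double-bond character. The cyclopropyl ring and the methyl group are carried through untouched. Written out with its labels, the Z-alkene path is `C[C@H:6]1[O:4][C:7](=O)[CH2:5][CH:2]=[C:9]1C1CC1>>C/[CH:6]=[C:9](\C1CC1)[CH:2]=[CH2:5].O=[C:7]=[O:4]`. The fork lies in the new alkene between C6 and C9: the Z-alkene path gives `C=C/C(=C/C)C1CC1`, and the E-alkene path gives `C=C/C(=C\C)C1CC1`.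

The forecaster reasoned that the whole difference would lie in where the methyl group on C6 goes as the ring opens. On the Z-alkene path the methyl group would end up beside the cyclopropyl ring on C9, and that contact should already be felt at the transition state. On the E-alkene path the methyl group would end up beside the vinyl fragment. The forecaster judged that fragment a flatter, less demanding neighbour. The forecaster expected that the E-alkene path would have the lower barrier, and it guessed that the gap would be of the size this contact alone would supply.

Unless something else is named, an energy here is an electronic energy at ωB97M-V/def2-TZVP on geometries from B3LYP-D3(BJ)/def2-SVP in the gas phase, and a barrier is counted from the reactant at its lowest located minimum. For the two barriers, the blind forecast that the E-alkene path would have the lower barrier does not hold: the barrier in electronic energy above the reactant at its lowest located minimum at ωB97M-V/def2-TZVP//B3LYP-D3(BJ)/def2-SVP in the gas phase on the Z-alkene path, 42.9 kcal/mol, is lower than that on the E-alkene path, 51.5 kcal/mol. The blind forecast of 2.0 kcal/mol for the gap by which the E-alkene path would lie below the other, both barriers taken in electronic energy above the reactant at its lowest located minimum at ωB97M-V/def2-TZVP//B3LYP-D3(BJ)/def2-SVP in the gas phase, came out 10.6 kcal/mol too large.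

What do the two breaking bonds look like at the saddle point of each path? By bond order is meant the Wiberg bond order in the IAO basis, at B3LYP-D3(BJ)/def2-SVP. The optimised Z-alkene structure has lengths of 1.76 Å for C5-C7 and 2.22 Å for C6-O4 at the Z-alkene transition state. At the Z-alkene transition state, C6-O4 is further along than C5-C7. Turning to the other path, the optimised E-alkene structure has lengths of 1.79 Å for C5-C7 and 2.24 Å for C6-O4 at the E-alkene transition state. At the E-alkene transition state, C6-O4 is further along than C5-C7.

Now the two paths as a pair. The Z-alkene path is favoured over the E-alkene path, of the paths computed, and the barrier in electronic energy above the reactant at its lowest located minimum at ωB97M-V/def2-TZVP//B3LYP-D3(BJ)/def2-SVP in the gas phase of the E-alkene path lies 8.6 kcal/mol above that of the Z-alkene path.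

Where does each saddle point stand between the lactone and the products? In the calculation, the transition state is central in both paths. Set side by side at that point, the two paths are about the same in the C6-O4 distance, the share of its change in bond order that C5-C7 has made and the share of its change in bond order that C6-O4 has made, all at the transition state.

Next come the two ends of the reaction, the lactone on one side and the diene with carbon dioxide on the other: the reaction energy in electronic energy between the separate, relaxed molecules of the two sides at ωB97M-V/def2-TZVP//B3LYP-D3(BJ)/def2-SVP in the gas phase on the Z-alkene path, 5.3 kcal/mol, and that on the E-alkene path, 5.4 kcal/mol, are about the same.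

A second pair of barrier numbers closes the comparison: the barrier in electronic energy above the reactant at its lowest located minimum at B3LYP-D3(BJ)/def2-SVP in the gas phase on the E-alkene path, 45.0 kcal/mol, is higher than that on the Z-alkene path, 37.5 kcal/mol.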